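`C[C-:3](O)/[NH+:9]=[CH:1]\N.C[CH3:5]`

Question: how far apart do two kinds of calculation on one set of geometries place the barrier of this step, and what allowance does that leave for a next step of its class?

As drawn, C3 bears a methyl group and a hydroxyl group, N9 next to it bears one hydrogen, C1 bears one hydrogen and an amino group, and C5 in the second molecule bears a methyl group and three hydrogens, H5 among them: `C[C-:3](O)/[NH+:9]=[CH:1]\N.C[CH3:5]>>C[CH:3](O)[NH:9][CH:1](N)[CH2:5]C`. A carbon-carbon bond forms, a carbon-hydrogen bond forms, a carbon-hydrogen bond breaks and a carbon-nitrogen double bond becomes a single bond: this pattern the step shares with the other members of its class, steps that start from two molecules, all from a public data set, all recomputed alike. Membership goes by the changing bonds and by which of them share an atom, not by what else the molecules bear; the largest member has 9 non-hydrogen atoms.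

The first molecule, `C[C-:3](O)/[NH+:9]=[CH:1]\N`, is an open chain running through C3, N9 and C1, with a formal negative charge on C3 and a formal positive charge on N9, which is doubly bonded to C1. The second molecule, `C[CH3:5]`, is ethane, and C5 is one of its two carbons. Two bonds form and one breaks. C5-H5 breaks and C3-H5 forms, so H5 passes from one molecule to the other. C1-C5 forms as well, and this joins the two molecules into one, `C[CH2:5][CH:1](N)[NH:9][CH:3](C)O`. In this product the formal charges are gone: C3 bears the former H5, N9 is a neutral nitrogen singly bonded to C3 and C1, C1 bears C5 as a new neighbour, and C5 is a methylene carbon.

Counted from the separated molecules: electronic energies, gas phase, geometries from B3LYP-D3(BJ)/def2-SVP throughout. This step's barrier is 30.1 kcal/mol at B3LYP-D3(BJ)/def2-SVP and 32.8 kcal/mol at ωB97M-V/def2-TZVP: it moves by +2.7 kcal/mol. Over 54 steps of the class, computed alike, that change has a median of +3.3 kcal/mol; its middle eight tenths run from +0.2 kcal/mol to +5.4 kcal/mol: this step lies inside that span. Take the barrier at B3LYP-D3(BJ)/def2-SVP of a next step computed alike and add the median of its class; the barrier at ωB97M-V/def2-TZVP should lie within 3.1 kcal/mol of that: in the class itself that held for eight of ten or more of the steps. Taken as it is, this step's barrier at B3LYP-D3(BJ)/def2-SVP misses the one at ωB97M-V/def2-TZVP by 2.7 kcal/mol; adding the median gives 33.4 kcal/mol and leaves 0.6 kcal/mol: within the allowance. This step is itself among the 54 steps counted.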